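Which bonds have to be made and broken in the step `O=C1CC[N+:7](=[CH2:1])[N-:4]1.COC(=O)[CH:3]=[CH2:5]>>COC(=O)[C@@H:3]1[N:4]2C(=O)CC[N:7]2[CH2:1][CH2:5]1`, and what stands on each side of it? The step drawn here, read from left to right, is a 1,3-dipolar cycloaddition of an azomethine imine to an alkene. Two bonds have to be made, C1-C5 and N4-C3. C1-N7 drops to a single bond, and C5-C3 drops to a single bond; neither pair of atoms parts. The left-hand side holds two molecules. The first, `[CH2:1]=[N+:7]1CCC(=O)[N-:4]1`, is a five-membered ring of two adjacent nitrogens, two methylene carbons and one carbonyl carbon. In it N7 carries the formal positive charge and the double bond to C1, a methylene end with two hydrogens. N4 carries the formal negative charge and is bonded to N7 and to the ring carbonyl carbon. The second molecule, `[CH2:5]=[CH:3]C(=O)OC`, is methyl acrylate: C5 is its methylene end, and C3 bears one hydrogen and the methoxycarbonyl group. The right-hand side is one molecule without formal charges, `COC(=O)[C@H:3]1[CH2:5][CH2:1][N:7]2CCC(=O)[N:4]12`, with two five-membered rings sharing one nitrogen-nitrogen bond. In it C3 is a stereocentre bonded to N4, C5, hydrogen and the ester carbon, and C1 and C5 are adjacent methylene groups on the path from N7 to C3. Each reaction energy is taken between the separate, relaxed molecules of the two sides; all energies are electronic energies in the gas phase; both levels are run on one set of geometries, from B3LYP-D3(BJ)/def2-SVP. At B3LYP-D3(BJ)/def2-SVP this step's reaction energy is -41.8 kcal/mol; at ωB97M-V/def2-TZVP it is -43.9 kcal/mol: the reaction energy shifts by -2.1 kcal/mol. For this class (238 counted steps), the median shift is -1.9 kcal/mol, with eight of ten between -2.9 kcal/mol and -0.7 kcal/mol; among those counted, this step lies inside that span. For a further step of this class, take 1.9 kcal/mol off its reaction energy at B3LYP-D3(BJ)/def2-SVP to estimate the one at ωB97M-V/def2-TZVP, allowing 1.2 kcal/mol, as far as that span reaches from the median; the margin is on the shift between the two levels alone, not on how accurate either level is. Applied to this step, the rule turns -41.8 kcal/mol into -43.7 kcal/mol (less 1.9 kcal/mol), against -43.9 kcal/mol at ωB97M-V/def2-TZVP; the difference, 0.2 kcal/mol, is inside the margin.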